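Bonds to make and change in `COC(=O)C[C:7]#[N+:3][S-:2].C/[CH:5]=[CH:8]/C=O>>COC(=O)C[C:7]1=[N:3][S:2][C@@H:8](C=O)[C@@H:5]1C`: C7-C5 forms, S2-C8 forms, and nothing breaks outright. The other two changes are in bonds already there: C7-N3, a triple bond as drawn, ends as a double bond, and C5-C8 drops to a single bond. Every atom of both partners stays in the product, so this is a plain addition.

Now the partners, one at a time. The nitrile sulfide `COC(=O)C[C:7]#[N+:3][S-:2]` has a chain of three atoms to work with: C7 is bonded to N3, and N3 is bonded to S2. The formal plus sits on N3, the formal minus on S2. C7 also carries a methylene, and that methylene leads on to the methyl ester group. The other partner, `C/[CH:5]=[CH:8]/C=O`, has C5 and C8 as its two alkene carbons. C5 carries the methyl group and C8 carries the aldehyde group.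

Reading the product tells me which end goes where: C7 bonds to C5, the carbon with the methyl group, and S2 bonds to C8, the carbon with the aldehyde group. N3 takes on no new partner and stays between C7 and S2. The product `COC(=O)C[C:7]1=[N:3][S:2][C@@H:8](C=O)[C@@H:5]1C` holds a five-membered ring and is drawn with no formal charges. Going round that ring: C7, a double bond to N3, then S2, then C8, then C5, and back to C7. C8 and C5 are stereocentres as drawn, each with one hydrogen. The ester group and the aldehyde group stay as they were. All four bond changes belong to this one step, and in its transition state the aldehyde carbonyl group lies s-cis to the reacting C5-C8 double bond.

So how high is this step?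

No structure was relaxed in a solvent: each number there rests on single points at the gas-phase geometries and is set against the gas phase; energies are electronic, at B3LYP-D3(BJ)/def2-SVP, the barrier counted from the complex of the two partners; 0.5 kcal/mol or less counts as about the same. The calculation finds a barrier of 9.1 kcal/mol in the gas phase for this addition. Acetonitrile raises the barrier by 1.8 kcal/mol in the conductor-like model and raises it by 2.2 kcal/mol in SMD. Toluene raises the barrier by 0.9 kcal/mol in the conductor-like model and raises it by 1.6 kcal/mol in SMD. Acetonitrile leaves the barrier 0.9 kcal/mol above where toluene leaves it, both in the conductor-like model. C8 is the carbon that ends up bonded to S2 and to the aldehyde group. By charge is meant the IAO charge. The labelled atoms are, as drawn, C7, N3 and S2 of the nitrile sulfide and C5 and C8 of the other partner, and at them C7-C5 and S2-C8 form, C7-N3 goes from triple to double, and C5-C8 drops to a single bond. Signs aside, the labelled atoms bear about as much charge at the transition state as at the reactant end of the path. Take 100 steps computed alike whose labelled atoms bear about as much charge, signs aside, at the transition state: acetonitrile in the conductor-like model lowers the barrier in 48 of them, leaves it about the same in 35 and raises it in 17; this step is among the 17 with the higher barrier; in SMD acetonitrile raises this step's barrier.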